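Let us start with what stands on the board. The diene `Cl[C:4]([CH:5]=[CH2:3])=[CH2:2]` carries a chlorine on C4, one of its two inner carbons; C5 beside it bears only hydrogen, and both ends, C2 and C3, are plain methylene groups. The alkene `COC(=O)[C:1](F)=[CH2:7]` has a fluorine and a methyl ester group on C1, while C7 is an unsubstituted methylene end.

Now we draw the product, `COC(=O)[C@:1]1(F)[CH2:3][CH:5]=[C:4](Cl)[CH2:2][CH2:7]1`. C3-C1 forms and C2-C7 forms, so a six-membered ring closes. C3-C5 drops to a single bond, C4-C2 drops to a single bond and C1-C7 drops to a single bond, while C5-C4 rises to a double bond. The chlorine therefore ends up on the ring's double bond, and C1 becomes a ring carbon holding fluorine and ester. At the saddle point the reacting atoms form a ring of six atoms, endo, with the diene s-cis.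

That leaves our questions. How high is the barrier of this step? And when somebody says "the barrier", which number is meant?

Before any energy goes on the board we fix a convention: unless something else is named, an energy here is an electronic energy at ωB97M-V/def2-TZVP on geometries from B3LYP-D3(BJ)/def2-SVP in the gas phase, and a barrier is counted from the separated molecules. With that agreed, the computed saddle point gives an 18.7 kcal/mol barrier in electronic energy above the separated molecules at ωB97M-V/def2-TZVP//B3LYP-D3(BJ)/def2-SVP in the gas phase.

What do the same geometries give when the energy is evaluated in other ways? Side by side, the barrier in electronic energy above the separated molecules in the gas phase, always with the saddle point and the minima on both sides as optimised at B3LYP-D3(BJ)/def2-SVP, comes to 11.2 kcal/mol at B3LYP-D3(BJ)/def2-SVP, 15.2 kcal/mol at B3LYP-D3(BJ)/def2-TZVP, 15.9 kcal/mol at M06-2X/6-311+G(d,p) and 18.7 kcal/mol at ωB97M-V/def2-TZVP.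

We can also read these against the starting value that belongs to the geometry itself. For the first change, in electronic energy in the gas phase, the change from B3LYP-D3(BJ)/def2-SVP to B3LYP-D3(BJ)/def2-TZVP//B3LYP-D3(BJ)/def2-SVP raises the barrier, counted from the separated molecules, by 4.0 kcal/mol. For the next one, in electronic energy in the gas phase, the change from B3LYP-D3(BJ)/def2-SVP to M06-2X/6-311+G(d,p)//B3LYP-D3(BJ)/def2-SVP raises the barrier, counted from the separated molecules, by 4.7 kcal/mol.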